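`C[C:5](C)=[S+:2][O-:6].CC(=O)OCC[C:9]#[CH:8]`

We draw a ring of five atoms on the board: C5, S2 and O6 come from one molecule, C8 and C9 from the other. We want to see what happens inside that ring. The three-atom unit sits in `C[C:5](C)=[S+:2][O-:6]`: C5 carries two methyl groups and is double-bonded to a positively charged S2, and S2 carries a negatively charged O6. The two-atom unit sits in `CC(=O)OCC[C:9]#[CH:8]`: a triple bond joins C8 and C9, with a hydrogen on C8 and, on C9, a two-carbon chain that ends in the ester group.

C5 and O6, the ends of the three-atom unit, must each find a carbon of the triple bond, and we can draw two pairings. Look at C9, the carbon with the chain. If C5 goes to C9, then O6 goes to C8, and the drawing is `C[C:5](C)=[S+:2][O-:6].CC(=O)OCC[C:9]#[CH:8]>>CC(=O)OCC[C:9]1=[CH:8][O:6][S:2][C:5]1(C)C`. This is the substituted carbon at carbon path, and its product is `CC(=O)OCC[C:9]1=[CH:8][O:6][S:2][C:5]1(C)C`. If O6 goes to C9, then C5 goes to C8, and the drawing is `C[C:5](C)=[S+:2][O-:6].CC(=O)OCC[C:9]#[CH:8]>>CC(=O)OCC[C:9]1=[CH:8][C:5](C)(C)[S:2][O:6]1`. This is the substituted carbon at oxygen path, with `CC(=O)OCCC1=CC(C)(C)SO1` as its product.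

Each path makes two new bonds. In both drawn products C5-S2 drops to a single bond, and C8 and C9 end up joined by a double bond inside the closed ring. Two questions now stand open on the board. How far have the new bonds come at each saddle point, and do they keep pace with one another? And how high does each saddle point stand above the starting pair?

We take the substituted carbon at carbon path to its transition state. By bond order is meant the Wiberg bond order in the IAO basis, at B3LYP-D3(BJ)/def2-SVP. The two bonds to watch here are C5-C9 and O6-C8. C5-C9 has covered 31% of the way to its product bond order at the transition state of the substituted carbon at carbon path, and O6-C8 has covered 32% of the way to its product bond order.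

Now we take the other pairing, where the bonds to watch are C5-C8 and O6-C9. C5-C8 has covered 38% of the way to its product bond order at the transition state of the substituted carbon at oxygen path, and O6-C9 has covered 23% of the way to its product bond order.

With both saddle points drawn, we turn to their heights. What follows is electronic energy at ωB97M-V/def2-TZVP on geometries from B3LYP-D3(BJ)/def2-SVP in the gas phase, with each barrier counted from the separated molecules, wherever nothing else is named. Setting the two saddle points side by side, going from the substituted carbon at oxygen path to the substituted carbon at carbon path raises the barrier in electronic energy above the separated molecules at ωB97M-V/def2-TZVP//B3LYP-D3(BJ)/def2-SVP in the gas phase by 2.5 kcal/mol, from 22.6 kcal/mol to 25.1 kcal/mol. The substituted carbon at oxygen path is favoured over the substituted carbon at carbon path, of the paths computed.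

How do the two products stand against the starting pair? In the calculation, the reaction energy in electronic energy between the separate, relaxed molecules of the two sides at ωB97M-V/def2-TZVP//B3LYP-D3(BJ)/def2-SVP in the gas phase on the substituted carbon at oxygen path, -50.5 kcal/mol, is lower than that on the substituted carbon at carbon path, -46.5 kcal/mol.

Back to the ring at the saddle points, one question at a time. How much of the bond making has happened when each path reaches its top? The mean share of their change in bond order that the two forming bonds have made at the transition state of the substituted carbon at oxygen path, 30%, and that at the transition state of the substituted carbon at carbon path, 32%, are about the same. And where do the saddle points stand along the paths? Here the transition state is early in both paths. How evenly do the two new bonds share the change? The synchronicity at the transition state of the substituted carbon at oxygen path, 0.76, is smaller than that at the transition state of the substituted carbon at carbon path, 0.99. On the substituted carbon at carbon path we can say it bond by bond: O6-C8 and C5-C9 are about equally far along at the transition state of the substituted carbon at carbon path.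

One further line goes on the board, for us to set beside the gap. The barrier in electronic energy above the separated molecules at B3LYP-D3(BJ)/def2-SVP in the gas phase on the substituted carbon at oxygen path, 10.7 kcal/mol, is lower than that on the substituted carbon at carbon path, 14.4 kcal/mol.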